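The bonds to make and break, read off `COC(=O)O[C:7]1=[CH:4][C@@H:2](C)[O:9][C:1](=O)[CH2:8]1>>COC(=O)O[C:7](/[CH:4]=[CH:2]/C)=[CH2:8].O=[C:1]=[O:9]`: C8-C1 and C2-O9 break, while C8-C7, C4-C2 and O9-C1 each rise to a double bond and C7-C4 drops to a single bond. As drawn, from left to right, this step is a retro-hetero-Diels-Alder loss of carbon dioxide from a 3,6-dihydro-2-pyranone to a diene.

The reactant is a six-membered ring; going round, it runs C1, O9, C2, C4, C7, C8 and back to C1. C1 is the ring carbonyl carbon, with its exocyclic oxygen doubly bonded, and it is also bonded to the ring oxygen O9 and to C8. C8 is a methylene carbon between C1 and C7. C7 and C4 share the ring double bond. C4 bears one hydrogen, and C7 bears the methyl carbonate group through that group's oxygen. None of the bonds in that group changes as drawn. C2 is the one stereocentre of the reactant, and it bears a methyl group, one hydrogen, O9 and C4.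

The two breaking bonds lie on either side of the C1-O9 unit, so that fragment leaves as carbon dioxide, with C1 now carrying its two oxygens and nothing else. C2, C4, C7 and C8 stay joined as an open chain, and what is new in it is the diene: C8 is a terminal methylene, C7 still holds the methyl carbonate group, and the new double bond at C2 is trans, with the methyl group on C2 opposite C7. The stereocentre at C2 is gone.

On geometries from B3LYP-D3(BJ)/def2-SVP throughout: electronic energies in the gas phase, with barriers from the reactant at its lowest located minimum. The barrier of this step: 34.0 kcal/mol at B3LYP/def2-SVP; 33.7 kcal/mol at B3LYP-D3(BJ)/def2-SVP; the move, -0.3 kcal/mol. Its class, 476 steps computed alike, has a median of -1.0 kcal/mol for that change, with eight of ten from -1.7 kcal/mol to -0.1 kcal/mol: this step lies inside that span. The barrier at B3LYP/def2-SVP with the class's median added came within 0.9 kcal/mol of the barrier at B3LYP-D3(BJ)/def2-SVP in eight of ten or more of these steps: allow for as much on a next step of the class. Tried on this step: 33.0 kcal/mol expected, 33.7 kcal/mol found at B3LYP-D3(BJ)/def2-SVP: off by 0.7 kcal/mol, inside the allowance.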